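What the forecaster had in hand was a pair of structures, the bonds that change, the level of theory, the medium and the question. What it lacked was every number of the calculation: no energy, no length and no bond order reached it.

The reaction as drawn is `CC(C)/[CH:9]=[S+:1]/[O-:6].CCC[CH:5]=[CH2:7]>>CCC[C@@H:5]1[O:6][S:1][C@H:9](C(C)C)[CH2:7]1`. As drawn, from left to right, this step is a 1,3-dipolar cycloaddition of a sulfine (a thiocarbonyl oxide) to an alkene. Partner A is `CC(C)/[CH:9]=[S+:1]/[O-:6]`, which bears S1, O6 and C9, and partner B is `[CH2:7]=[CH:5]CCC`, which bears C5 and C7. In partner A, S1 carries a formal positive charge and is doubly bonded to C9. It is singly bonded to O6, which carries a formal negative charge. C9 also bears an isopropyl group and one hydrogen. In partner B, C5 bears the propyl group and is doubly bonded to the terminal methylene carbon C7. Two bonds form, C9-C7 and O6-C5, and the drawn product is a ring of five atoms: C5, O6, S1, C9 and C7. In that product C9-S1 drops to a single bond, and C7-C5 drops to a single bond.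

The forecaster reasoned that the positive sulfur would make C9 the electrophilic end of the dipole. It reasoned that the terminal C7 would be the nucleophilic end of the alkene. The forecaster expected a short C9-C7 distance at the transition state and a noticeably longer O6-C5 distance. The forecaster judged the isopropyl and propyl groups to be simple alkyl groups and weak donors. The forecaster thought an alkene of this kind would react reluctantly with a sulfine, and it reasoned that this low reactivity would push the barrier upward. The forecaster expected bond making to be moderately advanced at the saddle point, and it judged the energy released on ring closure to be moderate. The forecaster concluded that the transition state would be central, resembling neither reactants nor products.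

Now to the calculation. The path runs in one stage, through a saddle point with a single imaginary frequency of 370i cm-1. The optimised structure has C9-C7 measuring 2.17 Å at the transition state; the forecast of 2.15 Å for C9-C7 was 0.02 Å too short, which counts as a hit. The same structure has O6-C5 measuring 2.34 Å. The forecast of 2.45 Å for O6-C5 was 0.11 Å too long, which counts as a hit. For comparison, the ring of the product has C9-C7 measuring 1.55 Å at the product end of the path and O6-C5 measuring 1.43 Å.

Distances alone leave open how much bonding each contact carries. The charges are IAO charges and the bond orders are of Wiberg's kind, in the IAO basis, at B3LYP-D3(BJ)/def2-SVP. The saddle point carries a bond order of 0.41 for C9-C7 at the transition state and a bond order of 0.25 for O6-C5. The bonds already present in the partners carry a bond order of 1.30 for C9-S1, a bond order of 1.54 for C7-C5 and a bond order of 1.14 for S1-O6. C9-C7 has covered 41% of the way to its product bond order, and O6-C5 has covered 27% of the way to its product bond order. On average the two forming bonds stand at 34% of their change in bond order. A further measure comes from the vibration across the saddle point: of the stretching of the two forming bonds in the imaginary mode, C9-C7 makes up 65%, and of the stretching of the two forming bonds in the imaginary mode, O6-C5 makes up 35%. The computed structure also has a synchronicity of 0.79 at the transition state. The blind forecast that the transition state would be central does not hold: this is an early transition state.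

The frontier orbitals of the separate partners come next. Partner A has the HOMO of partner A at -6.7 eV at B3LYP-D3(BJ)/def2-SVP and the LUMO of partner A at -1.9 eV at B3LYP-D3(BJ)/def2-SVP. Partner B has the HOMO of partner B at -7.0 eV at B3LYP-D3(BJ)/def2-SVP and the LUMO of partner B at 0.4 eV at B3LYP-D3(BJ)/def2-SVP. The gap from the HOMO of partner A to the LUMO of partner B at B3LYP-D3(BJ)/def2-SVP, 7.0 eV, is larger than the gap from the HOMO of partner B to the LUMO of partner A at B3LYP-D3(BJ)/def2-SVP, 5.1 eV. Between the two partners, partner B has given up 0.11 e of charge at the transition state, and partner A has taken up 0.11 e of charge at the transition state.

Energies enter at this point, and energies are given in electronic energy at ωB97M-V/def2-TZVP//B3LYP-D3(BJ)/def2-SVP in the gas phase, unless something else is named, and a barrier is counted from the separated molecules. The overall step comes to a -38.9 kcal/mol reaction energy in electronic energy between the separate, relaxed molecules of the two sides at ωB97M-V/def2-TZVP//B3LYP-D3(BJ)/def2-SVP in the gas phase. The climb to the saddle point can be divided between the cost for each partner and the contact between them. The 14.4 kcal/mol of electronic energy to distort partner A, the 8.1 kcal/mol of electronic energy to distort partner B and the electronic interaction energy of -16.2 kcal/mol between them add up to the barrier of 6.3 kcal/mol in electronic energy above the separated molecules at B3LYP-D3(BJ)/def2-SVP in the gas phase. One quantity remains, the height of the barrier itself. With the saddle point and the minima on both sides kept as optimised at B3LYP-D3(BJ)/def2-SVP, the barrier in electronic energy above the separated molecules in the gas phase comes to 6.3 kcal/mol at B3LYP-D3(BJ)/def2-SVP, 14.9 kcal/mol at B3LYP-D3(BJ)/def2-TZVP, 10.0 kcal/mol at M06-2X/6-31G(d), 14.5 kcal/mol at ωB97X-D/6-311+G(d,p) and 17.3 kcal/mol at ωB97M-V/def2-TZVP. The blind forecast of 22.0 kcal/mol for the barrier in electronic energy above the separated molecules at ωB97M-V/def2-TZVP//B3LYP-D3(BJ)/def2-SVP in the gas phase was 4.7 kcal/mol too high.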